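Two bonds have to be made in `[CH:4]#[N+:5][CH2-:7].C[C:3](C(F)F)=[CH2:2]>>C[C@:3]1(C(F)F)[CH:4]=[N:5][CH2:7][CH2:2]1`: C4-C3 and C7-C2. No drawn bond has to break outright, but C3-C2, double in the alkene as drawn, drops to a single bond, and the carbon-nitrogen triple bond of the left-hand molecule becomes a double bond. C3 carries a methyl group and a difluoromethyl group, and in the product it stands in a five-membered ring with C4, N5, C7 and C2.

As drawn, from left to right, this step is a 1,3-dipolar cycloaddition of a nitrile ylide to an alkene.

The saddle point of this step and the minima on both sides were optimised at B3LYP-D3(BJ)/def2-SVP in the gas phase, and each of the other levels discussed here is a single point on those geometries. What is open can be put as three questions. How high does each level place the barrier? How far does each value stand from that of the level at which the geometries were found? And what does the reaction energy come to at each level?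

Unless something else is named, an energy here is an electronic energy at B3LYP-D3(BJ)/def2-SVP in the gas phase and a barrier is counted from the separated molecules. For the step itself, the calculation yields a 4.0 kcal/mol barrier above the separated molecules, in electronic energy at B3LYP-D3(BJ)/def2-SVP in the gas phase. The reaction as a whole comes out at a -70.2 kcal/mol reaction energy between the separate, relaxed molecules of the two sides, in electronic energy at B3LYP-D3(BJ)/def2-SVP in the gas phase.

Two of the remaining levels share one basis set, and they are taken one after the other. The first of the pair yields a 9.0 kcal/mol barrier above the separated molecules, in electronic energy at B3LYP/6-31G(d)//B3LYP-D3(BJ)/def2-SVP in the gas phase. For the reaction as a whole, it gives a -67.5 kcal/mol reaction energy between the separate, relaxed molecules of the two sides, in electronic energy at B3LYP/6-31G(d)//B3LYP-D3(BJ)/def2-SVP in the gas phase. How far does that barrier stand from the starting value? Set against B3LYP-D3(BJ)/def2-SVP, B3LYP/6-31G(d)//B3LYP-D3(BJ)/def2-SVP raises the barrier, counted from the separated molecules, by 5.0 kcal/mol; both barriers are in electronic energy in the gas phase.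

The second of the pair brings a 3.6 kcal/mol barrier above the separated molecules, in electronic energy at M06-2X/6-31G(d)//B3LYP-D3(BJ)/def2-SVP in the gas phase. Its value for the reaction as a whole is a -81.0 kcal/mol reaction energy between the separate, relaxed molecules of the two sides, in electronic energy at M06-2X/6-31G(d)//B3LYP-D3(BJ)/def2-SVP in the gas phase. And the distance of this barrier from the starting value? Set against B3LYP-D3(BJ)/def2-SVP, M06-2X/6-31G(d)//B3LYP-D3(BJ)/def2-SVP moves the barrier, counted from the separated molecules, by 0.4 kcal/mol: the two values count as about the same; both barriers are in electronic energy in the gas phase.

One level remains, with the basis set of the geometries themselves and another functional. Here the calculation arrives at a 3.0 kcal/mol barrier above the separated molecules, in electronic energy at PBE0-D3(BJ)/def2-SVP//B3LYP-D3(BJ)/def2-SVP in the gas phase. The reaction itself comes to a -80.4 kcal/mol reaction energy between the separate, relaxed molecules of the two sides, in electronic energy at PBE0-D3(BJ)/def2-SVP//B3LYP-D3(BJ)/def2-SVP in the gas phase.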